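`COc1cccc([N:4]=[N+:3]=[N-:6])c1.C[C:1]#[CH:2]`

Five atoms make up the ring in which the bonds change: N4, N3 and N6 of the azide chain, C1 and C2 of the alkyne. The reaction as drawn is `COc1cccc([N:4]=[N+:3]=[N-:6])c1.C[C:1]#[CH:2]>>COc1cccc(-[n:4]2[n:3][n:6][cH:2][c:1]2C)c1`. The step drawn here, read from left to right, is a 1,3-dipolar cycloaddition of an azide to an alkyne.

Read the two partners atom by atom. In the azide, N4 is the nitrogen bonded to the benzene ring, N3 is the central nitrogen with the formal positive charge, and N6 is the terminal nitrogen with the formal negative charge. A methoxy group stands on the benzene ring, meta to N4. In the alkyne, C1 carries the methyl group and C2 carries the hydrogen. Two bonds form, N4-C1 and N6-C2. On the right of the arrow, N4 keeps the benzene ring, C1 keeps the methyl group and C2 keeps the hydrogen. The product has a ring of three nitrogen atoms and two carbon atoms. N3 takes no new partner in the drawing: it stays bonded to N4 and N6, and C1 stays bonded to C2.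

Two bonds have to be made, and the energy has to be followed along the path while they are. Unless something else is named, barriers are counted from the complex of the two partners and given in electronic energy, in the gas phase, at B3LYP-D3(BJ)/def2-SVP. The bond orders are of Wiberg's kind, in the IAO basis. Along the path the bonds change in one stage.

How far apart are N4 and C1, and N6 and C2, and what energy goes with those distances? The point at 1% of the stretch of the path in which the bonds change has an electronic energy at B3LYP-D3(BJ)/def2-SVP in the gas phase of 13.7 kcal/mol above the complex of the two partners, with 2.54 Å for N4-C1 (bond order 0.06), 2.46 Å for N6-C2 (0.08).

Where does the transition state lie? The transition state lies at 29% of the stretch of the path in which the bonds change.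

How high does it stand? The calculation puts it at a barrier of 20.9 kcal/mol in electronic energy above the complex of the two partners at B3LYP-D3(BJ)/def2-SVP in the gas phase. Beside that figure stands a barrier of 25.7 kcal/mol in electronic energy above the complex of the two partners at ωB97M-V/def2-TZVP//B3LYP-D3(BJ)/def2-SVP in the gas phase.

How far have the bond changes come by then? Judged by how far the bond changes have come at the transition state, 22% on average (under 40% early, over 60% late), the transition state is early; the per cent of the stretch says where it lies on the way, which is another measure.

Now back to the ends of the azide chain, N4 and N6, and to C1 and C2. What lengths and bond orders do N4-C1 and N6-C2 reach on the way down? The point at 97% of the stretch of the path in which the bonds change has an electronic energy at B3LYP-D3(BJ)/def2-SVP in the gas phase of 50.1 kcal/mol below the complex of the two partners, with 1.49 Å for N4-C1 (bond order 1.13), 1.38 Å for N6-C2 (1.28). From the point at 97% of that stretch the energy has 13.4 kcal/mol yet to fall to the minimum at the product end of the path. The whole path has a reaction energy that comes to -63.5 kcal/mol in electronic energy between the minima at the two ends of the path at B3LYP-D3(BJ)/def2-SVP in the gas phase.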